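Looking at `F[C:4]([CH:5]=[CH2:1])=[CH2:6].c1csc([CH:8]=[O:2])c1>>F[C:4]1=[CH:5][CH2:1][C@H:8](c2cccs2)[O:2][CH2:6]1`, I can see that C1-C8 and C6-O2 have to be made, but which bonds are gone, and what does each molecule bring to the step?

The step drawn here, read from left to right, is a hetero-Diels-Alder reaction of a diene with a heterodienophile.

Take the new bonds one at a time. C1-C8 is a new carbon-carbon bond, joining one methylene end of the diene to the carbonyl carbon of the aldehyde. C6-O2 is a new carbon-oxygen bond, joining the other methylene end to the aldehyde oxygen. No atom leaves either molecule, and what is gone is double-bond character: C1-C5 drops to a single bond, C4-C6 drops to a single bond, and C8-O2 drops to a single bond. C5-C4, drawn single in the diene, rises to a double bond.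

The diene `[CH2:1]=[CH:5][C:4](=[CH2:6])F` is a chain of four carbons in the order C1, C5, C4, C6, with two hydrogens on each of C1 and C6, one hydrogen on C5 and a fluorine on C4. The aldehyde `[O:2]=[CH:8]c1cccs1` carries on C8 one hydrogen and a thiophene ring, attached through a ring carbon next to the sulfur. The product `F[C:4]1=[CH:5][CH2:1][C@H:8](c2cccs2)[O:2][CH2:6]1` is a ring of six atoms in the order O2, C6, C4, C5, C1, C8. In it, C8 is a stereocentre, drawn in one configuration.

Both levels are run on one set of geometries, from B3LYP-D3(BJ)/def2-SVP; all energies are electronic energies in the gas phase; by reaction energy is meant the difference between the separate, relaxed molecules of the two sides. The reaction energy of this step is -12.9 kcal/mol at B3LYP/def2-SVP, -19.2 kcal/mol at B3LYP-D3(BJ)/def2-SVP: the reaction energy shifts by -6.3 kcal/mol. In this class, with 648 steps counted, the median shift is -6.7 kcal/mol, with eight of ten between -8.3 kcal/mol and -5.1 kcal/mol; this step is among those counted and lies inside that span. With a further step of this class in hand, its reaction energy at B3LYP/def2-SVP less 6.7 kcal/mol stands for the one at B3LYP-D3(BJ)/def2-SVP, with a margin of 1.6 kcal/mol, that span's farthest reach from its median; that margin is on the change of level alone. On this step: -12.9 kcal/mol less 6.7 kcal/mol gives -19.6 kcal/mol; the calculation at B3LYP-D3(BJ)/def2-SVP has -19.2 kcal/mol, 0.4 kcal/mol away, inside the margin.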